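`C[CH:1]=[N+:6]=[N-:5].COC(=O)[CH:4]=[C:7](C)C`

Notes to self on what "the barrier" means for one saddle point. One partner has C1 bonded to N6, with a methyl group and a hydrogen on C1 and N5 at the end of the chain. The other has the ester group on C4 and two methyl groups on C7, with C4 and C7 joined by the double bond. The step as drawn is `C[CH:1]=[N+:6]=[N-:5].COC(=O)[CH:4]=[C:7](C)C>>COC(=O)[C@@H:4]1[N:5]=[N:6][C@H:1](C)[C:7]1(C)C`. The step drawn here, read from left to right, is a 1,3-dipolar cycloaddition of a diazo compound to an alkene. The two new bonds are C1-C7 and N5-C4, while C1-N6 and C7-C4 each drop to a single bond. The product has a five-membered ring.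

One would expect the diazo carbon to act as the nucleophilic end and the alkene with its ester group to be the electron-poor partner, which should favour the addition. The forecaster reasoned that the methyl group on C1 would push electron density onto the dipole. The forecaster expected the two methyl groups on C7 to weigh heavily against this and to raise the barrier. The forecaster reasoned that replacing two pi bonds by two sigma bonds would make the step strongly downhill, and that the quaternary ring carbon would take back some of that gain.

Now the energies. The level is ωB97M-V/def2-TZVP//B3LYP-D3(BJ)/def2-SVP in the gas phase and the energies are given in electronic energy, unless something else is named; a barrier is counted from the separated molecules. The climb to the saddle point comes out as a 13.0 kcal/mol barrier in electronic energy above the separated molecules at ωB97M-V/def2-TZVP//B3LYP-D3(BJ)/def2-SVP in the gas phase. The blind forecast of 18.0 kcal/mol for the barrier in electronic energy above the separated molecules at ωB97M-V/def2-TZVP//B3LYP-D3(BJ)/def2-SVP in the gas phase was 5.0 kcal/mol too high.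

Next, the kind of energy. With zero-point energy included, the calculation gives a 14.9 kcal/mol barrier in electronic energy with zero-point energy above the separated molecules at ωB97M-V/def2-TZVP//B3LYP-D3(BJ)/def2-SVP in the gas phase. Enthalpy comes next, with a 13.8 kcal/mol barrier in enthalpy above the separated molecules at ωB97M-V/def2-TZVP//B3LYP-D3(BJ)/def2-SVP in the gas phase. For free energy, the saddle point has a 28.9 kcal/mol barrier in free energy (harmonic, 1 atm) above the separated molecules at ωB97M-V/def2-TZVP//B3LYP-D3(BJ)/def2-SVP in the gas phase. The treatment of low modes after Grimme gives each vibration an entropy between that of a harmonic oscillator and that of a free rotor, closer to the rotor the softer the vibration, while zero-point energy and enthalpy stay harmonic. With that treatment the saddle point has a 29.0 kcal/mol barrier in free energy (low modes after Grimme, 1 atm) above the separated molecules at ωB97M-V/def2-TZVP//B3LYP-D3(BJ)/def2-SVP in the gas phase. The other standard state gives a 27.0 kcal/mol barrier in free energy (harmonic, 1 M) above the separated molecules at ωB97M-V/def2-TZVP//B3LYP-D3(BJ)/def2-SVP in the gas phase and, with the low modes treated as above, a 27.1 kcal/mol barrier in free energy (low modes after Grimme, 1 M) above the separated molecules at ωB97M-V/def2-TZVP//B3LYP-D3(BJ)/def2-SVP in the gas phase.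

Then the level of theory: the barrier in electronic energy above the separated molecules in the gas phase, always with the saddle point and the minima on both sides as optimised at B3LYP-D3(BJ)/def2-SVP, comes to 9.5 kcal/mol at B3LYP-D3(BJ)/def2-SVP, 8.5 kcal/mol at B3LYP-D3(BJ)/6-31G(d), 11.3 kcal/mol at M06-2X/6-311+G(d,p), 11.3 kcal/mol at PBE0-D3(BJ)/def2-TZVP and 13.0 kcal/mol at ωB97M-V/def2-TZVP. Set against the geometry's own level, going from B3LYP-D3(BJ)/def2-SVP to M06-2X/6-311+G(d,p)//B3LYP-D3(BJ)/def2-SVP, in electronic energy in the gas phase, raises the barrier, counted from the separated molecules, by 1.8 kcal/mol. For the remaining functional, going from B3LYP-D3(BJ)/def2-SVP to PBE0-D3(BJ)/def2-TZVP//B3LYP-D3(BJ)/def2-SVP, in electronic energy in the gas phase, raises the barrier, counted from the separated molecules, by 1.8 kcal/mol.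

Continuum solvent comes last. Going from the gas phase to a conductor-like polarizable continuum model of acetonitrile at B3LYP-D3(BJ)/def2-SVP, in electronic energy, moves the barrier, counted from the separated molecules, by 0.6 kcal/mol, which counts as about the same. Its partner model gives this: going from the gas phase to the SMD (solvation model based on density) continuum model of acetonitrile at B3LYP-D3(BJ)/def2-SVP, in electronic energy, moves the barrier, counted from the separated molecules, by 0.6 kcal/mol, which counts as about the same. For the other solvent, going from the gas phase to a conductor-like polarizable continuum model of toluene at B3LYP-D3(BJ)/def2-SVP, in electronic energy, moves the barrier, counted from the separated molecules, by 0.4 kcal/mol, which counts as about the same. Finally, going from the gas phase to the SMD (solvation model based on density) continuum model of toluene at B3LYP-D3(BJ)/def2-SVP, in electronic energy, moves the barrier, counted from the separated molecules, by 0.9 kcal/mol, which counts as about the same.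

Where the step leads is the last question. The path ends with a reaction energy of -20.9 kcal/mol in electronic energy between the minima at the two ends of the path at B3LYP-D3(BJ)/def2-SVP in the gas phase. The same ends give a reaction energy of -30.1 kcal/mol in electronic energy between the minima at the two ends of the path at ωB97M-V/def2-TZVP//B3LYP-D3(BJ)/def2-SVP in the gas phase. The separated species give a reaction energy of -35.2 kcal/mol in electronic energy between the separate, relaxed molecules of the two sides at ωB97M-V/def2-TZVP//B3LYP-D3(BJ)/def2-SVP in the gas phase. The blind forecast of -32.0 kcal/mol for the reaction energy in electronic energy between the separate, relaxed molecules of the two sides at ωB97M-V/def2-TZVP//B3LYP-D3(BJ)/def2-SVP in the gas phase was 3.2 kcal/mol too high.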